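A: On seeing the structures, the forecaster thought that the product should lie high above the reactant. The forecaster reasoned that both new bonds would close three-membered rings, and it reasoned that one of these would hold an acyl carbon next to nitrogen.

B: Let us read the drawing ourselves. The reactant is `C=[C:8]1C[CH:1]=[N:9]C[C:7]1=O` and the product is `C=[C:8]1C[CH:1]1[N:9]1C[C:7]1=O`. What changes?

A: C8-C1 forms and C7-N9 forms, while C7-C8 breaks. C1-N9 is drawn double in the reactant and drops to a single bond in the product. The four reacting atoms, C1, C8, C7 and N9, make a ring of four atoms at the saddle point.

B: And what did the forecaster make of the reactant?

A: The forecaster thought that the ring of the reactant would be relaxed. It reasoned that the exocyclic methylene and the ketone would lend each other a stabilisation that the product should lack.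

B: How did that become a guess about the look of the transition state?

A: The forecaster argued that a product so much less stable should give a late transition state. It expected the two forming bonds to be already fairly short there, and it expected C7-C8 to be clearly stretched. The forecaster mistakenly held that the methylene on C8 would help by spreading developing radical or cationic character over an allyl fragment, when in fact C8 is vinylic, not allylic. It thought that the lone pair on N9 could begin to donate toward C7.

B: And the barrier?

A: The forecaster reasoned that the barrier should exceed the reaction energy by a further margin. That margin was thought to pay for pinching two rings closed at once.

B: Good. Now the geometry at the saddle point.

A: The calculation gives lengths of 1.66 Å for C8-C1 and 1.69 Å for C7-N9 and 1.97 Å for C7-C8 at the transition state.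

B: Lengths are one picture. What about bond orders, and what is meant by them?

A: A word on terms: by bond order is meant the Wiberg bond order in the IAO basis, by charge the IAO charge, at B3LYP-D3(BJ)/def2-SVP on the data set's geometries. With that, the calculation gives a C7-C8 bond order of 0.40 at the transition state and a C1-N9 bond order of 1.15. For the two forming bonds, the bond order of C8-C1 at the transition state, 0.63, and that of C7-N9, 0.60, are about the same.

B: How far has each bond come?

A: On each bond's share: C8-C1 has made 63% of its change in bond order at the transition state, C7-N9 has made 54% of its change in bond order, and C7-C8 has made 60% of its change in bond order. Across them, the three forming and breaking bonds have made 59% of their change in bond order on average. The calculation also gives a synchronicity of 0.96 at the transition state.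

B: Are the reacting atoms charged there?

A: The calculation gives a charge of 0.40 e on C7 at the transition state and a charge of -0.39 e on N9. The two carbons of the other new bond show a charge of -0.07 e on C8 and a charge of 0.07 e on C1.

B: Now the energies. Under which convention?

A: On the convention: what follows is electronic energy at B3LYP-D3/TZVP in the gas phase wherever nothing else is named, with each barrier counted from the reactant as the data set optimised it on its own. The energies are the RGD1 data set's own, at B3LYP-D3/TZVP; the set assigned the saddle point to this reaction with a trained classifier and reports no path followed from it at a DFT level; bond orders and charges are ours, at B3LYP-D3(BJ)/def2-SVP on the data set's geometries.

B: How high does the product stand?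

A: The calculation gives a reaction energy of 58.1 kcal/mol in electronic energy at B3LYP-D3/TZVP in the gas phase (between the molecules of the two sides, each as the data set optimised it on its own).

B: And the climb to the saddle point?

A: The calculation gives a barrier of 104.9 kcal/mol in electronic energy at B3LYP-D3/TZVP in the gas phase (above the reactant as the data set optimised it on its own). For the way back it gives a reverse barrier of 46.9 kcal/mol in electronic energy at B3LYP-D3/TZVP in the gas phase (above the product as the data set optimised it on its own).

B: Then the verdicts, guess by guess. The height?

A: On the height: the blind forecast of 74.0 kcal/mol for the barrier in electronic energy at B3LYP-D3/TZVP in the gas phase (above the reactant as the data set optimised it on its own) came out 30.9 kcal/mol too low.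

B: The position of the saddle point?

A: On the position: the blind forecast that the transition state would be late does not hold: the saddle point is central.

B: And the two forming bonds?

A: For the carbon-carbon bond, the blind forecast of 2.05 Å for C8-C1 at the transition state came out 0.39 Å too long. For the carbon-nitrogen bond, the forecast of 1.95 Å for C7-N9 came out 0.26 Å too long.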